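`CCOC(=O)[N-:9]/[N+:7](C)=[N:2]/C.C[C:8]#[CH:3]>>CCOC(=O)[N:9]1[N:7](C)[N:2](C)[C:8](C)=[CH:3]1`

`C/[N:2]=[N+:7](\C)[N-:9]c1ccccc1.C[C:8]#[CH:3]>>C[N:2]1[N:7](C)[N:9](c2ccccc2)[CH:3]=[C:8]1C`

Read from left to right, both reactions drawn here are of one class: each is a 1,3-dipolar cycloaddition of an azimine to an alkyne.

Both reactions share the alkyne, propyne, whose internal C8 carries a methyl group and whose terminal C3 carries a hydrogen. Both also share the azimine frame, a chain of three nitrogens. N2 bears a methyl group and is drawn doubly bonded to the central N7, which bears a second methyl group and a formal positive charge; N7 is singly bonded to N9, which bears a formal negative charge. In both reactions two bonds form, N2-C8 and N9-C3, and no bond breaks as drawn. N2-N7 drops to a single bond, and the triple bond C8-C3 drops to a double bond. The one group that is changed sits on N9, an atom that gains a bond: in the ethoxycarbonyl member N9 carries an ethoxycarbonyl group through its carbonyl carbon, and in the phenyl member it carries a phenyl ring. Each product is a neutral five-membered ring of N9, N7, N2, C8 and C3, with methyl groups on N2, N7 and C8, a hydrogen on C3, and the group of its member on N9.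

The two barriers have the same kind of zero: the separated molecules; gaps of 1.0 kcal/mol or less are left uncalled; one set of geometries, from B3LYP-D3(BJ)/def2-SVP, serves both levels; the kind of energy and the medium stay the same throughout: electronic energy, in the gas phase.

The ethoxycarbonyl member's barrier stands at 7.2 kcal/mol and the phenyl member's at 10.2 kcal/mol at B3LYP-D3(BJ)/def2-SVP: the ethoxycarbonyl member has the lower barrier, by 3.0 kcal/mol.

The ethoxycarbonyl member comes to a barrier of 12.2 kcal/mol at B3LYP-D3(BJ)/def2-TZVP, the phenyl member to one of 14.9 kcal/mol, a gap of 2.7 kcal/mol with the ethoxycarbonyl member as the lower.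

The barriers move by +5.0 kcal/mol for the ethoxycarbonyl member and by +4.7 kcal/mol for the phenyl member between B3LYP-D3(BJ)/def2-SVP and B3LYP-D3(BJ)/def2-TZVP; the gap between the two, counted as the phenyl member's barrier less the ethoxycarbonyl member's, changes from +3.0 kcal/mol to +2.7 kcal/mol, by 0.3 kcal/mol.

Across 532 counted pairs of 359 reactions in this class, the sizes of the moves have these medians: 5.1 kcal/mol for a barrier, 0.6 kcal/mol for a gap; for eight of ten gaps the move is 1.4 kcal/mol or less; 355 of the pairs have a gap that is called at B3LYP-D3(BJ)/def2-SVP: at B3LYP-D3(BJ)/def2-TZVP the order is kept in 311 of these, turned round in none and too close to call in 44; this pair is among those counted.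

Should a further pair of this class come up, the gap at B3LYP-D3(BJ)/def2-TZVP is estimated as the gap at B3LYP-D3(BJ)/def2-SVP, plus or minus 1.4 kcal/mol in eight cases of ten; a barrier by itself moves by 5.1 kcal/mol in the median, at least twice as far as a gap (0.6 kcal/mol); what is counted is what the change of level does to a pair's gap, not the error of either level.

The gap of this pair moves by 0.3 kcal/mol, which lies within the 1.4 kcal/mol that covers eight cases of ten; the order of the two holds, with the ethoxycarbonyl member the lower at B3LYP-D3(BJ)/def2-SVP as at B3LYP-D3(BJ)/def2-TZVP.

How often such an estimate holds was counted on some computed cases of the class; for further cases it may hold less often.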